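`N#CC[N+:1]([B-:7](Cl)(Cl)[CH2:9][CH:3]=[CH2:6])=[CH2:4]>>N#CC[N:1]([B:7](Cl)Cl)[CH2:4][CH2:6][CH:3]=[CH2:9]` is the cyanomethyl member; `CC(C)(C)[N+:1]([B-:7](Cl)(Cl)[CH2:9][CH:3]=[CH2:6])=[CH2:4]>>CC(C)(C)[N:1]([B:7](Cl)Cl)[CH2:4][CH2:6][CH:3]=[CH2:9]` is the tert-butyl member. The pair shown is made of two reactions of a single class: each time, from left to right as drawn, a transfer of the allyl group from boron to the imine carbon within the adduct of an allylborane with an imine, over a ring of six, giving an aminoborane.

Both members start from an adduct of the same build: N1 is bonded to B7 and doubly to C4, and B7 bears two chlorine atoms and an allyl group whose chain runs C9, C3, C6, with C9 on boron and the double bond at C6-C3. On this left-hand side N1 carries a formal positive charge and B7 a formal negative charge. The right-hand side is an aminoborane with neither charge. It has a new bond, C6-C4, and C9-B7 is lost. C6-C3 drops to a single bond, N1-C4 drops to a single bond, and C3-C9 rises to a double bond. N1 now bears a chain of four carbons in the sequence C4, C6, C3, C9, with a terminal double bond. The one group that is changed stands on N1 on each side: the cyanomethyl group in the cyanomethyl member, the tert-butyl group in the tert-butyl member. N1 is an atom whose bonds change, so the group sits directly on such an atom. The cyano group of the cyanomethyl member stands one methylene away from N1; the three methyl groups of the tert-butyl member stand on the carbon bonded to N1.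

Lower means more negative or less positive, and a lower member is named only where the two differ by more than 1.0 kcal/mol; a reaction energy is, for both members, the difference between the reactant and the product, each at its lowest located minimum, left-hand side subtracted from right-hand side; in the solvent model no structure is relaxed again: reactants and products stand as optimised in the gas phase; the level B3LYP-D3(BJ)/def2-SVP and electronic energy are common to the four reaction energies. The cyanomethyl member's reaction energy in the gas phase amounts to -24.8 kcal/mol, the tert-butyl member's to -19.5 kcal/mol; the difference comes to 5.3 kcal/mol, and the lower value belongs to the cyanomethyl member. The reaction energies in a conductor-like polarizable continuum model of toluene are -22.3 kcal/mol (the cyanomethyl member) and -16.5 kcal/mol (the tert-butyl member), so that the cyanomethyl member lies 5.8 kcal/mol lower. The difference, the tert-butyl member's reaction energy less the cyanomethyl member's, is itself a reaction energy: that of a formal exchange, the tert-butyl member's reaction run forwards and the cyanomethyl member's run backwards. The cyanomethyl member's reaction energy shifts by +2.5 kcal/mol between the gas phase and the conductor-like model of toluene; the tert-butyl member's shifts by +3.0 kcal/mol; the difference was +5.3 kcal/mol and becomes +5.8 kcal/mol: a change of 0.5 kcal/mol. Within the class (182 counted pairs from 134 reactions), a pair's difference changes by a median of 0.3 kcal/mol, against 3.0 kcal/mol for a reaction energy alone, both as sizes; in eight pairs out of ten the change is 0.6 kcal/mol or less; a lower member can be named in the gas phase in 102 pairs: in the conductor-like model of toluene the same member is lower in 95, the other in none, and the call is too close in 7; the pairs counted for the class include this pair. If a further pair from the class is to be judged, estimate the difference in the conductor-like model of toluene by the one in the gas phase; eight times out of ten the two lie within 0.6 kcal/mol; in 95 of the 102 ranked pairs the lower member stays the same; a difference changes by 0.3 kcal/mol in the median, a reaction energy on its own shifts by 3.0 kcal/mol: at least twice as much; the accuracy of the continuum model is not what these counts test. The rule, applied to this pair, misses by 0.5 kcal/mol, within the 0.6 kcal/mol allowed; and the cyanomethyl member keeps the lower reaction energy from the gas phase to the conductor-like model of toluene.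

How often such an estimate holds was counted on some computed cases of the class; for further cases it may hold less often.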